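`C[N:3]1[CH2:6][C@@:1](C)(c2ccco2)[C:2]1=O`

Two bonds have to break in this step, C1-C2 and C6-N3, and no new bond between separate atoms has to be made. The reaction as drawn is `C[N:3]1[CH2:6][C@@:1](C)(c2ccco2)[C:2]1=O>>C[N:3]=[C:2]=O.C[C:1](c1ccco1)=[CH2:6]`.

As drawn, from left to right, this step is a [2+2] cycloreversion of a beta-lactam to an alkene and an isocyanate.

The reactant holds a four-membered ring. Going round it, N3 carries a methyl group and is bonded to the methylene carbon C6 and to the carbonyl carbon C2. C1 is bonded to both C6 and C2, and it carries a second methyl group and a furan ring. The ring can be read as two pairs of atoms: N3 with C2, and C1 with C6.

Each pair ends up in a molecule of its own. N3-C2 rises to a double bond in the isocyanate `C[N:3]=[C:2]=O`, which keeps the methyl group on N3 and the oxygen on C2. C1-C6 rises to a double bond in the alkene `[CH2:6]=[C:1](C)c1ccco1`, which keeps the methyl group and the furan ring on C1. The carbon-oxygen double bond at C2 is drawn alike on both sides of the arrow, and C6 carries two hydrogens on both sides. C1 is a stereocentre in the reactant and is none in the alkene, where it has three neighbours.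

Energies and bond orders now enter. What follows is electronic energy at B3LYP-D3(BJ)/def2-SVP in the gas phase, with each barrier counted from the minimum at the reactant end of the path, wherever nothing else is named. The charges are IAO charges and the bond orders are of Wiberg's kind, in the IAO basis.

What lengths do C1-C2 and C6-N3 have on the way to the transition state? At 24% of the stretch of the path in which the bonds change, the electronic energy at B3LYP-D3(BJ)/def2-SVP in the gas phase is 35.1 kcal/mol above the minimum at the reactant end of the path, with C1-C2 at 1.66 Å (bond order 0.77), C6-N3 at 1.86 Å (0.79).

Where does the transition state lie? 64% of the stretch of the path in which the bonds change lies before the transition state. Early or late is judged here by the bond orders: on average the two breaking bonds have come 64% of their way at the transition state (early under 40%, late over 60%), which makes it late; the place on the way, in per cent of the stretch, is a second measure. The path runs in one stage.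

How high does the transition state stand above the reactant? The climb comes out as a barrier of 55.8 kcal/mol in electronic energy above the minimum at the reactant end of the path at B3LYP-D3(BJ)/def2-SVP in the gas phase. Beside it stands a barrier of 59.1 kcal/mol in electronic energy above the minimum at the reactant end of the path at ωB97M-V/def2-TZVP//B3LYP-D3(BJ)/def2-SVP in the gas phase.

What remains of C1-C2 and C6-N3 beyond the transition state? At 96% of the stretch of the path in which the bonds change, the electronic energy at B3LYP-D3(BJ)/def2-SVP in the gas phase is 42.2 kcal/mol above the minimum at the reactant end of the path, with C1-C2 at 2.32 Å (bond order 0.07), C6-N3 at 2.30 Å (0.04).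

The point at 96% of that stretch is not the path's end: its energy stands 36.8 kcal/mol above the minimum at the product end of the path. The calculation gives a reaction energy of 5.4 kcal/mol in electronic energy between the minima at the two ends of the path at B3LYP-D3(BJ)/def2-SVP in the gas phase.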